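`C=C/[C:8](c1cccc([N+](=O)[O-])c1)=[CH:1]\[CH:4]=[CH:6]/[CH3:11]`

The question is where the hydrogen H11 on the methyl carbon C11 of `[CH2:2]=[CH:5]/[C:8](=[CH:1]\[CH:4]=[CH:6]/[CH3:11])c1cccc([N+](=O)[O-])c1` goes, to C8 or to C2, and how high the barrier is on each path.

C11 is bonded to C6, and C6 carries a double bond to C4. C4 is singly bonded to C1, and C1 is double-bonded to C8. C8 bears two further groups: a phenyl ring with a nitro group in the meta position, and a vinyl group made of C5 and C2, with C2 as its terminal methylene. So two carbons can receive H11: C8, which holds the ring and the vinyl group, and C2, which holds two hydrogens and C5.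

One path is the one-five hydrogen shift to Z-alkene, written `C=C/[C:8](c1cccc([N+](=O)[O-])c1)=[CH:1]\[CH:4]=[CH:6]/[CH3:11]>>C=C[C@@H:8](c1cccc([N+](=O)[O-])c1)/[CH:1]=[CH:4]\[CH:6]=[CH2:11]`. On it the H11-C11 bond breaks and the H11-C8 bond forms. C11-C6 and C4-C1 rise to a double bond, while C6-C4 and C1-C8 drop to a single bond. The drawn product `[CH2:11]=[CH:6]/[CH:4]=[CH:1]\[C@@H:8](C=C)c1cccc([N+](=O)[O-])c1` has C8 with four single bonds, one of them to the former H11.

The rival path is the one-seven hydrogen shift to EZ-alkenes, written `O=[N+]([O-])c1cccc(/[C:8]([CH:5]=[CH2:2])=[CH:1]/[CH:4]=[CH:6]\[CH3:11])c1>>O=[N+]([O-])c1cccc([C:8](=[CH:5]/[CH3:2])/[CH:1]=[CH:4]\[CH:6]=[CH2:11])c1`. Here the H11-C11 bond breaks as well and the H11-C2 bond forms. C11-C6, C4-C1 and C8-C5 rise to a double bond, while C6-C4, C1-C8 and C5-C2 drop to a single bond. The drawn product `[CH2:11]=[CH:6]/[CH:4]=[CH:1]\[C:8](=[CH:5]/[CH3:2])c1cccc([N+](=O)[O-])c1` has C8 bonded to three neighbours, with the ring still on it and a methyl group at C2.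

The forecaster reasoned that the one-five shift would give up the conjugation of the ring and the vinyl group with the diene as C8 turned tetrahedral. It thought that the nitro-bearing ring would add to that penalty by favouring a trigonal C8. The forecaster argued that the one-seven shift would need a twisted chain, and it judged that an open triene would tolerate this twist. It expected the terminal methylene C2 to be an open landing site for H11, with C8 staying planar. The forecaster expected that the one-seven shift would have the lower barrier, and it also guessed the size of the gap.

Energies are given in electronic energy at ωB97M-V/def2-TZVP//B3LYP-D3(BJ)/def2-SVP in the gas phase, unless something else is named, and a barrier is counted from the reactant at its lowest located minimum. On the order of the two paths, the blind forecast that the one-seven hydrogen shift to EZ-alkenes path would have the lower barrier holds: the barrier in electronic energy above the reactant at its lowest located minimum at ωB97M-V/def2-TZVP//B3LYP-D3(BJ)/def2-SVP in the gas phase on the one-seven hydrogen shift to EZ-alkenes path, 27.6 kcal/mol, is lower than that on the one-five hydrogen shift to Z-alkene path, 42.2 kcal/mol. The blind forecast of 7.0 kcal/mol for the gap by which the one-seven hydrogen shift to EZ-alkenes path would lie below the other, both barriers taken in electronic energy above the reactant at its lowest located minimum at ωB97M-V/def2-TZVP//B3LYP-D3(BJ)/def2-SVP in the gas phase, came out 7.6 kcal/mol too small.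

Put as a gap, the barrier in electronic energy above the reactant at its lowest located minimum at ωB97M-V/def2-TZVP//B3LYP-D3(BJ)/def2-SVP in the gas phase of the one-five hydrogen shift to Z-alkene path lies 14.6 kcal/mol above that of the one-seven hydrogen shift to EZ-alkenes path. The one-seven hydrogen shift to EZ-alkenes path is favoured over the one-five hydrogen shift to Z-alkene path, of the paths computed. For the level of the geometries, the barrier in electronic energy above the reactant at its lowest located minimum at B3LYP-D3(BJ)/def2-SVP in the gas phase on the one-five hydrogen shift to Z-alkene path, 40.6 kcal/mol, is higher than that on the one-seven hydrogen shift to EZ-alkenes path, 21.6 kcal/mol. Each path also ends at its own product: the reaction energy in electronic energy between the separate, relaxed molecules of the two sides at ωB97M-V/def2-TZVP//B3LYP-D3(BJ)/def2-SVP in the gas phase on the one-seven hydrogen shift to EZ-alkenes path, 0.7 kcal/mol, is lower than that on the one-five hydrogen shift to Z-alkene path, 7.1 kcal/mol.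

The saddle points come next. The bond orders are of Wiberg's kind, in the IAO basis and the charges are IAO charges, at B3LYP-D3(BJ)/def2-SVP. On the one-five hydrogen shift to Z-alkene path H11 stands between C11 and C8: H11-C8 at the transition state of the one-five hydrogen shift to Z-alkene path, 1.45 Å, and H11-C11, 1.44 Å, are about the same. On the rival path H11 stands between C11 and C2: H11-C2 at the transition state of the one-seven hydrogen shift to EZ-alkenes path, 1.37 Å, and H11-C11, 1.37 Å, are about the same, and H11-C11 and H11-C2 are about equally far along at the transition state of the one-seven hydrogen shift to EZ-alkenes path. The transition state is central in both paths. The two paths are about the same in the charge on H11 and the charge on C11, all at the transition state.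

What differs is the distance across which the departing hydrogen is held. H11-C11 at the transition state of the one-seven hydrogen shift to EZ-alkenes path, 1.37 Å, is shorter than that bond at the transition state of the one-five hydrogen shift to Z-alkene path, 1.44 Å. Does the H11-C11 distance at the transition state go along with the barrier here?

In this pair the lower barrier in electronic energy above the reactant at its lowest located minimum at ωB97M-V/def2-TZVP//B3LYP-D3(BJ)/def2-SVP in the gas phase goes with the shorter H11-C11 distance at the transition state.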